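At the saddle point of the step on our board, which bonds are actually moving? Here is the reaction as drawn: `CO[c:6]1nc[cH:7][n:5][n:4]1.Fc1cccc(C[C:9]#[CH:8])c1>>CO[c:6]1nc[cH:7][c:9](Cc2cccc(F)c2)[cH:8]1.[N:5]#[N:4]`. As drawn, from left to right, this step is a Diels-Alder reaction of a triazine or pyridazine with an alkyne in which dinitrogen leaves in the same kinetic step. From the saddle point the path followed at this level leads down to the aromatic ring and dinitrogen and passes the bicyclic adduct's geometry without stopping at a minimum. Partner A is `CO[c:6]1nc[cH:7][n:5][n:4]1`, which bears N4, N5, C6 and C7, and partner B is `[CH:8]#[C:9]Cc1cccc(F)c1`, which bears C8 and C9.

Let us read the structures. Partner A is a six-membered ring with three nitrogens. N4 and N5 are bonded to each other. C6 carries the methoxy group and is bonded to N4 and to the third ring nitrogen, while C7 carries a hydrogen and is bonded to N5. Partner B is an alkyne: C8 carries a hydrogen, and C9 carries the methylene group that leads to the fluorophenyl ring. Comparing the two sides of the arrow, we find that two bonds form, C6-C8 and C7-C9, and two break, C6-N4 and N5-C7. What remains is a six-membered ring with one nitrogen, the methoxy group on C6 and the methylene group on C9.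

Plenty is open here. C6 and C7 differ in their groups, as do C8 and C9. Do the two new bonds grow in step, or does one run ahead? Do the ring bonds to nitrogen give way while the new bonds form, or only once they exist? Which partner gives electrons? And how high is the barrier?

We go to the saddle point. The optimised structure has 2.11 Å for C6-C8 and 2.13 Å for C7-C9 and 1.40 Å for C6-N4 and 1.39 Å for N5-C7 at the transition state. To judge progress we need our measures. Bond orders are Wiberg bond orders in the IAO basis and charges are IAO charges, at B3LYP-D3(BJ)/def2-SVP.

We take the new bonds now. Here C6-C8 has made 28% of its change in bond order at the transition state, and C7-C9 has made 27% of its change in bond order. C6-C8 and C7-C9 are about equally far along at the transition state, and along the path C6-C8 and C7-C9 change together. Next come the ring bonds to nitrogen, where C6-N4 has made 14% of its change in bond order at the transition state, and N5-C7 has made 16% of its change in bond order. Along the path N5-C7 and C6-N4 change together. How do the two pairs relate? Along each side of the ring, along the path C6-C8 changes before C6-N4, and along the path N5-C7 lags behind C7-C9. Where on the road are we? The four forming and breaking bonds have made 21% of their change in bond order on average at the transition state, and the transition state is early. The path runs in two stages through a single transition state, with no minimum between them.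

Now the motion itself. The saddle point has a single imaginary frequency of 543i cm-1. C6-C8 makes up 48% of the stretching of the four forming and breaking bonds in the imaginary mode, and C7-C9 makes up 49% of the stretching of the four forming and breaking bonds in the imaginary mode. C6-N4 makes up 2% of the stretching of the four forming and breaking bonds in the imaginary mode, and N5-C7 makes up 2% of the stretching of the four forming and breaking bonds in the imaginary mode.

Which partner gives electrons? We start from the frontier orbitals, where the gap from the HOMO of partner A to the LUMO of partner B at B3LYP-D3(BJ)/def2-SVP, 5.8 eV, is larger than the gap from the HOMO of partner B to the LUMO of partner A at B3LYP-D3(BJ)/def2-SVP, 4.7 eV. Turning to the charge, partner B has given up 0.04 e of charge at the transition state, and partner A has taken up 0.04 e of charge at the transition state.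

Now the climb. Unless something else is named, an energy here is an electronic energy with zero-point energy at ωB97M-V/def2-TZVP on geometries from B3LYP-D3(BJ)/def2-SVP in the gas phase and a barrier is counted from the complex of the two partners. In the calculation, the step faces a barrier that comes to 32.9 kcal/mol in electronic energy with zero-point energy above the complex of the two partners at ωB97M-V/def2-TZVP//B3LYP-D3(BJ)/def2-SVP in the gas phase. And where does the step end? The calculation finds a reaction energy of -93.7 kcal/mol in electronic energy with zero-point energy between the minima at the two ends of the path at ωB97M-V/def2-TZVP//B3LYP-D3(BJ)/def2-SVP in the gas phase.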